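Notes to self on the rearrangement of `CC(=O)OC[CH2:6][C:4](=O)[N:9]=[N+:1]=[N-:3]`, so that I stop saying "the barrier" as if there were only one.

C4 is a carbonyl carbon. On one side it carries the azide chain through N9, and N9 is bonded to N1, which is bonded to N3. On the other side sits the methylene carbon C6, which leads through a second methylene to the oxygen of the ester group. The ester group stands at the far end of that chain, away from the reacting atoms. The whole change is `CC(=O)OC[CH2:6][C:4](=O)[N:9]=[N+:1]=[N-:3]>>CC(=O)OC[CH2:6][N:9]=[C:4]=O.[N:1]#[N:3]`. C6-N9 forms, C6-C4 breaks, N9-N1 breaks, C4-N9 rises to a double bond, and N1-N3 rises to a triple bond. N1 and N3 leave as the nitrogen molecule `N#N`, and `CC(=O)OCCN=C=O` stays behind. One molecule goes in and two come out, all through one saddle point.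

So, how high is that saddle point? What happens to the height on passing from one kind of energy to the next? And from which point is it counted?

Convention for these notes: the level is ωB97M-V/def2-TZVP//B3LYP-D3(BJ)/def2-SVP in the gas phase and the energies are given in electronic energy, unless something else is named; a barrier is counted from the reactant at its lowest located minimum. On that footing the step has a 28.1 kcal/mol barrier in electronic energy above the reactant at its lowest located minimum at ωB97M-V/def2-TZVP//B3LYP-D3(BJ)/def2-SVP in the gas phase.

Next rung: going from electronic energy to electronic energy with zero-point energy at B3LYP-D3(BJ)/def2-SVP in the gas phase lowers the barrier, counted from the reactant at its lowest located minimum, by 3.1 kcal/mol. The step then has a 25.0 kcal/mol barrier in electronic energy with zero-point energy above the reactant at its lowest located minimum at ωB97M-V/def2-TZVP//B3LYP-D3(BJ)/def2-SVP in the gas phase.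

Enthalpy comes after that, and going from electronic energy to enthalpy at B3LYP-D3(BJ)/def2-SVP in the gas phase lowers the barrier, counted from the reactant at its lowest located minimum, by 2.7 kcal/mol. The calculation has a 25.4 kcal/mol barrier in enthalpy above the reactant at its lowest located minimum at ωB97M-V/def2-TZVP//B3LYP-D3(BJ)/def2-SVP in the gas phase.

The free energy of activation is the difference in Gibbs free energy between the transition state and the reactant, the quantity that enters the rate constant of transition state theory.

Going from electronic energy to free energy (harmonic, 1 atm) at B3LYP-D3(BJ)/def2-SVP in the gas phase lowers the barrier, counted from the reactant at its lowest located minimum, by 3.2 kcal/mol. For this saddle point that comes to a 24.8 kcal/mol barrier in free energy (harmonic, 1 atm) above the reactant at its lowest located minimum at ωB97M-V/def2-TZVP//B3LYP-D3(BJ)/def2-SVP in the gas phase.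

Now the treatment of the low modes: the step has a 24.7 kcal/mol barrier in free energy (low modes after Grimme, 1 atm) above the reactant at its lowest located minimum at ωB97M-V/def2-TZVP//B3LYP-D3(BJ)/def2-SVP in the gas phase.

The standard state is the last switch on my list: here the step has a 24.8 kcal/mol barrier in free energy (harmonic, 1 M) above the reactant at its lowest located minimum at ωB97M-V/def2-TZVP//B3LYP-D3(BJ)/def2-SVP in the gas phase, and beside it stands a 24.7 kcal/mol barrier in free energy (low modes after Grimme, 1 M) above the reactant at its lowest located minimum at ωB97M-V/def2-TZVP//B3LYP-D3(BJ)/def2-SVP in the gas phase.

On to the zero of the count. One molecule reacts here, so there are no two partners and no complex to choose between. What remains to check is the minimum at the reactant end of the path, which is a starting point of its own. Counted from there, the step has a 28.1 kcal/mol barrier in electronic energy above the minimum at the reactant end of the path at ωB97M-V/def2-TZVP//B3LYP-D3(BJ)/def2-SVP in the gas phase.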